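In the reaction as drawn, `CC(=O)[C:2]#[N+:9][O-:3].CC(=O)[C:4]#[CH:6]>>CC(=O)[c:2]1[n:9][o:3][c:4](C(C)=O)[cH:6]1`, an acetyl group stands directly on a reacting carbon in each partner: on C2 of one reactant and on C4 of the other. As drawn, from left to right, this step is a 1,3-dipolar cycloaddition of a nitrile oxide to an alkyne. The nitrile oxide `CC(=O)[C:2]#[N+:9][O-:3]` carries the chain C2, N9, O3: C2 is joined to N9 by a triple bond, N9 bears a formal positive charge, and O3, singly bonded to N9, bears a formal negative charge. The alkyne `[CH:6]#[C:4]C(C)=O` has a triple bond between C4 and C6; C4 bears the second acetyl group, and C6, the terminal carbon, bears one hydrogen. The product `CC(=O)[c:2]1[cH:6][c:4](C(C)=O)[o:3][n:9]1` is an isoxazole, a five-membered ring with no formal charges and with an acetyl group on each of two ring carbons. Two bonds form: C2-C6 joins the carbon of the nitrile oxide to the terminal carbon of the alkyne, and O3-C4 joins the oxygen to the alkyne carbon that bears the acetyl group. The ring runs C2, N9, O3, C4, C6 and back to C2. The drawing has no bond that breaks outright. Each triple bond of the reactants, C2-N9 and C6-C4, stands as a ring bond on the product side. The two levels differ in how the energy is computed, not in the structures: the geometries are those of B3LYP-D3(BJ)/def2-SVP; each reaction energy is taken between the separate, relaxed molecules of the two sides; the comparison is of electronic energies in the gas phase. The reaction energy of this step is -87.4 kcal/mol at B3LYP-D3(BJ)/def2-SVP, -90.9 kcal/mol at ωB97M-V/def2-TZVP, a shift of -3.5 kcal/mol. In this class, with 231 steps counted, the median shift is -3.5 kcal/mol, with eight of ten between -4.5 kcal/mol and -2.6 kcal/mol; this step, one of those counted, lies inside that span. For a further step of this class, the reaction energy at ωB97M-V/def2-TZVP is estimated as the one at B3LYP-D3(BJ)/def2-SVP less 3.5 kcal/mol, give or take 1.0 kcal/mol (how far that span reaches from its median); the margin tells how well the one level can stand in for the other in this class, not how accurate either is. Worked on this step, -87.4 kcal/mol less 3.5 kcal/mol makes -90.9 kcal/mol: the value at ωB97M-V/def2-TZVP, to the tenth.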